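`CO[C@@H:2]1[CH:4]=[CH:9][O:6]1>>CO/[CH:2]=[CH:4]/[CH:9]=[O:6]`

`C[Si](C)(C)[C@H:2]1[CH:4]=[CH:9][O:6]1>>C[Si](C)(C)/[CH:2]=[CH:4]/[CH:9]=[O:6]`

As drawn, from left to right, either reaction is a four-electron ring opening of a 2H-oxete.

Same in both: a four-membered ring of C2, C4, C9 and O6, with a double bond between C4 and C9 and with O6 joined to both C9 and C2. C2 is the one saturated ring carbon. In the methoxy member and the trimethylsilyl member alike, O6-C2 breaks and no bond forms. C4-C2 rises to a double bond, C9-C4 drops to a single bond, and O6-C9 rises to a double bond. The one changed group sits on C2, directly on the atom that loses its bond to O6. The methoxy member carries a methoxy group there, joined through its oxygen; the trimethylsilyl member carries a trimethylsilyl group, joined through silicon. Each product is an open-chain unsaturated aldehyde, with the aldehyde carbon at C9 and the group still on C2.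

No lower barrier is named where the two lie within 1.0 kcal/mol; either member's barrier starts from the reactant at its lowest located minimum; electronic energy and the level B3LYP-D3(BJ)/def2-SVP apply to every barrier here; the energies in both media rest on the geometries optimised in the gas phase. In the gas phase one finds a barrier of 10.3 kcal/mol for the methoxy member and of 25.4 kcal/mol for the trimethylsilyl member: the methoxy member has the lower barrier, by 15.1 kcal/mol. In a conductor-like polarizable continuum model of toluene the barrier is 9.2 kcal/mol for the methoxy member and 24.7 kcal/mol for the trimethylsilyl member: the methoxy member has the lower barrier, by 15.5 kcal/mol. With the change of medium the methoxy member's barrier moves by -1.1 kcal/mol and the trimethylsilyl member's by -0.7 kcal/mol; taken as the trimethylsilyl member's barrier less the methoxy member's, the gap is +15.1 kcal/mol in the gas phase and +15.5 kcal/mol in the conductor-like model of toluene, a move of 0.4 kcal/mol. Across 368 counted pairs of 264 reactions in this class, the same change of medium moves a barrier by 1.0 kcal/mol in the median and a pair's gap by 0.2 kcal/mol, sizes without sign; eight of ten gaps move by 0.5 kcal/mol or less; the order that is called in the gas phase, in 296 pairs, stands in the conductor-like model of toluene in 289, is turned round in none and is too close to call in 7; this pair is among those counted. As for a further pair of this class, the estimate of the gap in the conductor-like model of toluene is the gap in the gas phase, to within 0.5 kcal/mol in eight cases of ten; the barriers themselves move at least twice as far: 1.0 kcal/mol in the median against 0.2 kcal/mol; these numbers are on the change of medium alone, not on how true the continuum model is. With 0.4 kcal/mol, the move of this pair's gap lies within the allowance of 0.5 kcal/mol; the methoxy member has the lower barrier in the gas phase and in the conductor-like model of toluene alike: the order holds.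

How often such an estimate holds was counted on some computed cases of the class; for further cases it may hold less often.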